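`CC(C)(C[CH2:3][OH:5])[C:8](N)=[O:6]`

Note to self, start at the two ends of the chain: C3 is a methylene carbon carrying the hydroxyl group O5-H5, and C8 is the carbonyl carbon of a primary amide, in `CC(C)(C[CH2:3][OH:5])[C:8](N)=[O:6]>>CC(C)(C[CH:3]=[O:5])[CH:8](N)[OH:6]`. The steps of one class all share one pattern of changing bonds between the same elements; in this step a carbon-hydrogen bond forms, a hydrogen-oxygen bond forms, a carbon-hydrogen bond breaks, a hydrogen-oxygen bond breaks, a carbon-oxygen single bond becomes a double bond and a carbon-oxygen double bond becomes a single bond; the members are steps that start from one molecule, taken from two public data sets and computed anew. The class takes in which changing bonds share an atom and leaves out all else in a structure; in size the members go up to 10 non-hydrogen atoms. The reactant is one open chain, a primary alcohol at one end and a primary amide at the other. C3 bears H3, a second hydrogen and O5, and its fourth bond goes to a further methylene carbon. That methylene is joined to a quaternary carbon with two methyl groups, and the quaternary carbon is joined to C8. Two carbons therefore lie between C3 and C8 along the chain. C8 bears the double-bonded O6 and an amino group. Two bonds to hydrogen break, C3-H3 and O5-H5, and two form, C8-H3 and O6-H5. C3-O5 rises to a double bond, and C8-O6 drops to a single bond. At the saddle point, C3, H3, C8, O6, H5 and O5 form a ring of six atoms. New in the product are the aldehyde group at C3 and, at C8, a hydrogen and a hydroxyl group beside the amino group. The geometries come from B3LYP-D3(BJ)/def2-SVP; the barriers, electronic energies in the gas phase, count from the minimum at the reactant end of the path. At B3LYP-D3(BJ)/def2-SVP this step's barrier is 49.7 kcal/mol, at ωB97M-V/def2-TZVP 52.9 kcal/mol: a move by +3.2 kcal/mol. Among the 80 steps of its class computed alike the median move is +3.2 kcal/mol; between +1.9 kcal/mol and +5.4 kcal/mol lie eight of ten: this step lies inside that span. For a next step computed alike expect the barrier at ωB97M-V/def2-TZVP within 2.2 kcal/mol of its barrier at B3LYP-D3(BJ)/def2-SVP plus the class's median: eight of ten or more of the counted steps lay inside. If nothing is added, this step's barrier at B3LYP-D3(BJ)/def2-SVP is 3.2 kcal/mol off the one at ωB97M-V/def2-TZVP; once the median is added the distance is 0.0 kcal/mol (the sum: 52.9 kcal/mol): within the allowance. This step is one of the 80 steps counted.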